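What could the forecaster see, and what not? It had the drawn structures, the list of bonds that change, and the questions put to it. It had no number from any calculation.

What do the structures show? One reactant is `[H]/N=[C:8]1/C[C:6]1(C)[CH3:5]`, a three-membered ring in which C8 carries an exocyclic imine and C6 carries two methyl groups, one of them C5 with the hydrogen H5. The other reactant is `N[CH:3]=[O:9]`, in which C3 is double-bonded to O9 and bears an amino group. The product is one molecule, `[H]/N=[C:8](/C[C:6](C)=[CH2:5])[CH:3](N)[OH:9]`.

Which bonds change between the two sides? C8-C3 forms and H5-O9 forms. C6-C8 breaks, which opens the three-membered ring, and C5-H5 breaks. C6-C5 rises to a double bond, and C3-O9 drops to a single bond. At the transition state the reacting atoms form a ring of six atoms.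

How did the forecaster argue toward a barrier? The forecaster pictured the step as a relative of the ene reaction, with the ring single bond standing in for the alkene. The forecaster reasoned that such a single bond would be a poor partner for this role. It thought the carbonyl carbon should be a weak electrophile because of donation from the amino group. The forecaster judged that bond making at the imine carbon would amount to an awkward substitution there. On all three counts it expected the climb to be costly.

How did it argue toward the geometry? The forecaster expected the ring bond to be considerably stretched at the saddle point. It reasoned that the oxygen would then take the hydrogen from the methyl group. The carbon-hydrogen bond should accordingly be stretched only moderately, in the forecaster's view. The forecaster weighed these two expected stretches against each other and judged that the transition state would be central.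

Bond orders (Wiberg, IAO basis) and IAO charges are ours, at B3LYP-D3(BJ)/def2-SVP on the geometries of the RGD1 data set. The saddle point and the energies are that set's own: electronic energies at B3LYP-D3/TZVP in the gas phase, each side as the set optimised it, each molecule on its own. The set assigned the saddle point to this reaction with a trained classifier, and it reports no path followed from it at a DFT level.

How long is the ring bond at the saddle point? The optimised structure has C6-C8 at 2.06 Å at the transition state. On this distance, the forecast of 2.10 Å for C6-C8 came out 0.04 Å too long, which counts as a hit.

What of the bond to the hydrogen? The same structure shows C5-H5 at 1.23 Å. The forecast of 1.25 Å for C5-H5 came out 0.02 Å too long, which counts as a hit.

Where do the two forming bonds stand? The geometry puts C8-C3 at 2.19 Å and H5-O9 at 1.39 Å.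

How far has each bond changed in bond order? For the two breaking bonds, C6-C8 has made 65% of its change in bond order, and C5-H5 has made 40% of its change in bond order. For the two forming bonds, C8-C3 has made 41% of its change in bond order, and H5-O9 has made 34% of its change in bond order. Over all of them, on average the four forming and breaking bonds stand at 45% of their change in bond order. As to the look of the saddle point, the blind forecast that the transition state would be central holds: this is a central transition state.

How do the two sides compare in energy? The data set has a reaction energy that comes to -15.2 kcal/mol. For the way back there is a reverse barrier above the product that comes to 73.8 kcal/mol.

How high is the forward climb? The calculation finds a 58.7 kcal/mol barrier above the separate reactants. For this height, the blind forecast of 55.0 kcal/mol for the barrier came out 3.7 kcal/mol too low.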